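In the substrate of `c1(c(-c2cnc(nc2)OCC([C:1](=O)[O-:9])(C)C)ccc(N)c1)C.C[CH2:6][Br:4]>>c1c(-c2ccc(cc2C)N)cnc(OCC([C:1](=O)[O:9][CH2:6]C)(C)C)n1.[Br-:4]`, O9 belongs to a carboxylate group on C1, and C1 is bonded to a carbon that bears two methyl groups. In the bromoethane, C6 carries Br4, two hydrogens and a methyl group. The change drawn is a halide displacement at carbon by a carboxylate. O9-C6 forms and C6-Br4 breaks. In the product, O9 is bonded to both C1 and C6, and Br4 stands alone as bromide.

The forecaster judged the carboxylate a modest nucleophile. Bromide was expected to be a good leaving group. The methyl group on C6 should add a small penalty to the barrier. The forecaster reasoned that the attraction between the charged carboxylate and the ethyl group should be partly given up at the transition state, with the charge spread over O9 and Br4. The forecaster expected a clearly exothermic step with a neutral ester and a stabilised bromide as products. From these points the forecaster inferred a value for the barrier. The forecaster reasoned that the exothermicity should make the transition state somewhat early. An oxygen nucleophile should need real stretching of C6-Br4 all the same. The forming O9-C6 bond was thought to stay well above its final length, in the forecaster's view.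

The next question is the geometry of the saddle point. The reactants have C6-Br4 of length 1.99 Å at the reactant end of the path. The computed saddle point has an O9-C6 distance of 2.09 Å and C6-Br4 at 2.42 Å in the transition state, and the product has O9-C6 of length 1.45 Å at the end of the path. The blind guess of 2.05 Å for O9-C6 at the saddle point is 0.04 Å shorter than the calculated value. For the breaking bond, the guess of 2.35 Å for C6-Br4 is 0.07 Å shorter than the calculated value. The atoms at the reacting carbon are arranged with O9-C6-Br4 at 166° at the transition state.

How far have the bonds changed in that structure? Charges and Wiberg bond orders are from GFN2-xTB. The saddle point shows O9-C6 with a bond order of 0.29 at the transition state and C6-Br4 with a bond order of 0.54. On the carboxylate side, the same structure has C1-O9 with a bond order of 1.40. Which partner gives electrons? The substrate has given up charge at the saddle point, and the bromoethane has taken up charge at the transition state.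

The height of the barrier is the remaining question. Energies and geometries were produced by a neural network potential, OrbMol v2. Barriers count from the complex of both partners, in gas-phase electronic energy, where nothing else is named. The calculation gives a barrier that comes to 11.1 kcal/mol. On the height, the blind forecast of 16.0 kcal/mol for the barrier lies 4.9 kcal/mol over the calculated value. The path began from one starting conformer. The potential aims to copy ωB97M-V in def2-TZVPD.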